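The bonds to watch in `CC(=O)[C@@:4]1(C(F)(F)F)[CH2:7][C:5](=O)[O:8]1>>CC(=O)[C:4](C(F)(F)F)=[O:8].O=[C:5]=[CH2:7]` are C7-C4 and O8-C5, which break, and C7-C5 and C4-O8, which each rise to a double bond. No bond forms between atoms that were apart: all four changes sit on bonds already drawn in the reactant.

What are you looking at on the left? The reactant `CC(=O)[C@@:4]1(C(F)(F)F)[CH2:7][C:5](=O)[O:8]1` is a lactone with a four-membered ring of three carbons and one oxygen. Walk round it with me. C4 is bonded to C7, C7 to C5, C5 to O8, and O8 back to C4. C5 also carries a carbonyl oxygen outside the ring. C4 is a stereocentre: beyond its two ring bonds, it holds the acetyl group and the trifluoromethyl group. C7 is a plain methylene.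

What comes out on the right? Cut the ring across two opposite sides and you have two fragments. One holds C4 and O8: this is `CC(=O)[C:4](=[O:8])C(F)(F)F`, a diketone in which C4 is now a ketone carbon, standing next to the acetyl carbonyl and bearing the trifluoromethyl group. The other holds C5 and C7: this is ketene, `[CH2:7]=[C:5]=O`, in which C5 carries two double bonds, one to its own oxygen and one to C7. So one molecule goes in and two come out.

Does the atom count balance? Yes: six carbons and three oxygens on the left, four carbons and two oxygens in the diketone, two carbons and one oxygen in ketene. Notice what each ring atom keeps. C4 keeps its acetyl group and its trifluoromethyl group, and O8 stays on C4. C7 keeps its two hydrogens and stays on C5. C4 has three neighbours as drawn in the product, so the stereocentre is gone.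

How high is the barrier to this cleavage?

No structure was relaxed in a solvent: each number there rests on single points at the gas-phase geometries and is set against the gas phase; energies are electronic, at B3LYP-D3(BJ)/def2-SVP, the barrier counted from the minimum at the reactant end of the path; 0.5 kcal/mol or less counts as about the same. For the cleavage of the ring, the calculation finds a barrier of 51.7 kcal/mol in the gas phase. For acetonitrile, the conductor-like model lowers the barrier by 3.8 kcal/mol; SMD lowers it by 3.1 kcal/mol. For toluene, the conductor-like model lowers the barrier by 2.0 kcal/mol; SMD lowers it by 1.3 kcal/mol. Acetonitrile leaves the barrier 1.8 kcal/mol below where toluene leaves it, both in the conductor-like model. By charge is meant the IAO charge. The labelled atoms are C4, C7, C5 and O8, the atoms of the ring as drawn: C7-C4 and O8-C5 break, and C7-C5 and C4-O8 rise to double bonds. Signs aside, the labelled atoms bear 0.50 e more charge at the transition state than at the reactant end of the path. In every 100 steps computed alike whose labelled atoms bear over 0.10 e more charge, signs aside, at the transition state, acetonitrile in the conductor-like model lowers the barrier in 64, raises it in 16 and leaves it about the same in 20: this step belongs to the 64 with the lower barrier; in SMD acetonitrile lowers this step's barrier.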